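Two bonds have to break in `Clc1cccc(-c2ccc([C:3]3=[CH:1][C:10](=[O:8])[C:5](=[O:9])[O:4]3)cc2)c1>>Clc1cccc(-c2ccc([C:3]([CH:1]=[C:10]=[O:8])=[O:4])cc2)c1.[C-:5]#[O+:9]`: O4-C5 and C5-C10. The drawing shows no new bond forming. The reactant holds a five-membered ring of C3, C1, C10, C5 and O4, with O8 on C10, O9 on C5 and the aryl group on C3. Cutting both bonds to C5 releases that carbon with O9 as `[C-]#[O+]` and opens the ring. What remains is `[O:8]=[C:10]=[CH:1][C:3](=[O:4])c1ccc(-c2cccc(Cl)c2)cc1`. In the drawing of this product, O4-C3 rises to a double bond, C1-C3 drops to a single bond and C10-C1 rises to a double bond. As drawn, from left to right, this step is a loss of carbon monoxide from a furan-2,3-dione to an alpha-oxoketene.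

The saddle point and the minima on both sides were optimised at B3LYP-D3(BJ)/def2-SVP in the gas phase; each other level named below is a single point on those structures. How high does the saddle point stand above the reactant at each level? How large is the reaction energy at each? How far do the barriers at the other levels lie from the barrier at the level of the geometry?

Energies are given in electronic energy at B3LYP-D3(BJ)/def2-SVP in the gas phase, unless something else is named, and a barrier is counted from the reactant at its lowest located minimum. The level of the geometry gives a 28.6 kcal/mol barrier in electronic energy above the reactant at its lowest located minimum at B3LYP-D3(BJ)/def2-SVP in the gas phase. A single point on the same basis set, with the dispersion term left off, carries a 28.8 kcal/mol barrier in electronic energy above the reactant at its lowest located minimum at B3LYP/def2-SVP//B3LYP-D3(BJ)/def2-SVP in the gas phase. Two further functionals on that basis set give a 34.9 kcal/mol barrier in electronic energy above the reactant at its lowest located minimum at PBE0-D3(BJ)/def2-SVP//B3LYP-D3(BJ)/def2-SVP in the gas phase and a 33.0 kcal/mol barrier in electronic energy above the reactant at its lowest located minimum at ωB97X-D/def2-SVP//B3LYP-D3(BJ)/def2-SVP in the gas phase. A fourth functional, on a different basis set, gives a 31.0 kcal/mol barrier in electronic energy above the reactant at its lowest located minimum at M06-2X/6-31G(d)//B3LYP-D3(BJ)/def2-SVP in the gas phase. That same functional on one further basis set gives a 28.4 kcal/mol barrier in electronic energy above the reactant at its lowest located minimum at M06-2X/6-311+G(d,p)//B3LYP-D3(BJ)/def2-SVP in the gas phase.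

Now the reaction energies. The level of the geometry gives a 22.6 kcal/mol reaction energy in electronic energy between the separate, relaxed molecules of the two sides at B3LYP-D3(BJ)/def2-SVP in the gas phase. In the same order of levels come a 19.6 kcal/mol reaction energy in electronic energy between the separate, relaxed molecules of the two sides at B3LYP/def2-SVP//B3LYP-D3(BJ)/def2-SVP in the gas phase, a 30.3 kcal/mol reaction energy in electronic energy between the separate, relaxed molecules of the two sides at PBE0-D3(BJ)/def2-SVP//B3LYP-D3(BJ)/def2-SVP in the gas phase and a 22.4 kcal/mol reaction energy in electronic energy between the separate, relaxed molecules of the two sides at ωB97X-D/def2-SVP//B3LYP-D3(BJ)/def2-SVP in the gas phase. The two remaining levels give a 20.2 kcal/mol reaction energy in electronic energy between the separate, relaxed molecules of the two sides at M06-2X/6-31G(d)//B3LYP-D3(BJ)/def2-SVP in the gas phase and a 14.0 kcal/mol reaction energy in electronic energy between the separate, relaxed molecules of the two sides at M06-2X/6-311+G(d,p)//B3LYP-D3(BJ)/def2-SVP in the gas phase.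

Now the shifts against the level of the geometry, in the same order. For the dispersion term on its own, at B3LYP-D3(BJ)/def2-SVP, in electronic energy, the D3(BJ) dispersion term moves the barrier, counted from the reactant at its lowest located minimum, by 0.2 kcal/mol, which counts as about the same. For the two further functionals on the same basis set, in electronic energy in the gas phase, the change from B3LYP-D3(BJ)/def2-SVP to PBE0-D3(BJ)/def2-SVP//B3LYP-D3(BJ)/def2-SVP raises the barrier, counted from the reactant at its lowest located minimum, by 6.3 kcal/mol, and in electronic energy in the gas phase, the change from B3LYP-D3(BJ)/def2-SVP to ωB97X-D/def2-SVP//B3LYP-D3(BJ)/def2-SVP raises the barrier, counted from the reactant at its lowest located minimum, by 4.4 kcal/mol. For the two remaining levels, in electronic energy in the gas phase, the change from B3LYP-D3(BJ)/def2-SVP to M06-2X/6-31G(d)//B3LYP-D3(BJ)/def2-SVP raises the barrier, counted from the reactant at its lowest located minimum, by 2.4 kcal/mol, and in electronic energy in the gas phase, the change from B3LYP-D3(BJ)/def2-SVP to M06-2X/6-311+G(d,p)//B3LYP-D3(BJ)/def2-SVP moves the barrier, counted from the reactant at its lowest located minimum, by 0.2 kcal/mol, which counts as about the same.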